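On seeing `c1(ccc(Sc2cc(C(C)C)[c:1](c(c2)-c2ccc(F)cc2)[O-:2])cc1)F.C[CH2:9][Br:3]>>[CH2:9](C)[O:2][c:1]1c(cc(cc1-c1ccc(cc1)F)Sc1ccc(F)cc1)C(C)C.[Br-:3]`, the forecaster pictured O2 reaching C9 from the side opposite Br3. What happens here is a displacement of halide from an alkyl halide by an aryloxide.

What can be read off the drawing alone? The substrate carries O2 on C1, with a formal negative charge on that oxygen. The two ring positions next to C1 bear an isopropyl group and a fluorophenyl group, and a further ring position bears a sulfur that links to a second fluorophenyl ring. In the bromoethane, C9 is the methylene carbon, joined to Br3 and to a methyl group. In the product O2 and C9 are bonded, and Br3 stands apart as bromide.

What has to be known beyond that? Three things: how high the barrier is, how long O2-C9 is at the transition state, and how long C9-Br3 is there.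

Before any calculation, what would a reader of the structures say? The forecaster reasoned that the charge on O2 would spread into the ring and the attached groups. It concluded that such a large anion would attack far less aggressively than a small alkoxide. The forecaster judged that the two groups beside O2 would hinder the attack only in part. The methyl group on C9 should add a small further penalty. The forecaster assumed that attraction between the ion and the neutral molecule would hold the electronic saddle point close to the level of the separated reactants. It reasoned that the free-energy cost of bringing two molecules together would then supply nearly the whole barrier. The forecaster expected a roughly central transition state. It reasoned that C9-Br3 would be clearly stretched beyond its length in the bromoethane and that O2-C9 would stay well above the length of a finished bond.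

What can test all this? Both energies and geometries rest on a neural network potential, OrbMol v2. Throughout, the measure is gas-phase free energy (298 K, 1 atm, Grimme's treatment of low modes), from the isolated molecules, unless noted.

How large is the barrier, then? The computed step has a barrier of 20.0 kcal/mol. The blind guess of 13.0 kcal/mol for the barrier lies 7.0 kcal/mol under the calculated value. And how do the two sides of the step compare? The step comes with a 2.5 kcal/mol reaction energy, between the separate, relaxed molecules of both sides. The path began from one initial conformer.

What do the bonds look like at the saddle point? Bond orders (Wiberg) and charges stem from GFN2-xTB. The calculation assigns O2-C9 with a bond order of 0.35 at the saddle point and C9-Br3 with a bond order of 0.46, with C1-O2 with a bond order of 1.32. How straight is the arrangement around C9? The computed structure shows an angle O2-C9-Br3 of 161° in the transition structure. Which way has the charge moved? The substrate has given up charge at the saddle point, and the bromoethane has taken up charge at the saddle point.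

That leaves the two lengths. How far does C9-Br3 stretch? The geometries give C9-Br3 of length 1.97 Å at the path's start and C9-Br3 at 2.53 Å in the transition state. The guess of 2.36 Å for C9-Br3 is 0.17 Å shorter than the calculated value. What of the new bond? The computed structures have O2-C9 measuring 1.45 Å at the product end of the path and O2-C9 at 2.00 Å in the transition state. The guess of 2.02 Å for O2-C9 is 0.02 Å longer than the calculated value. The potential was fitted to ωB97M-V in def2-TZVPD. In a polar solvent, which stabilises the halide ion, such an alkylation as a rule runs downhill; the uphill reaction energy holds for the gas phase.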